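How high is the barrier when a cobalt hydride delivers its hydrogen to the terminal alkene it already holds? The step under discussion is this one: `[CoH:6]<-1(<-[C-]#[O+])(<-[CH:1](=[CH2:2]1)CC(C)(C)CN[C@@H]1C[C@H](N)[C@@]2([C@@H]([C@H]1O)O)OCC=CCC2)(<-[P:4](c1ccccc1)(C)C)<-[C-:3]#[O+]>>[Co:6]([C@H:1]([CH3:2])CC(CN[C@@H]1C[C@@H]([C@@]2([C@@H]([C@H]1O)O)OCC=CCC2)N)(C)C)(<-[C-:3]#[O+])(<-[C-]#[O+])<-[P:4](C)(C)c1ccccc1`

What happens here is a hydride shift from cobalt to the end carbon of a bound alkene. At the start Co6 bears dimethylphenylphosphine and two carbon monoxide ligands, together with H6 and the alkene C1-C2. C1 bears the tail of the molecule, which runs through a gem-dimethyl carbon and a secondary amine to a spiro ring pair carrying two hydroxyl groups, a primary amine and a ring alkene. The origin of both geometries and energies is the neural network potential OrbMol v2; OrbMol v2 was fitted to ωB97M-V/def2-TZVPD, and a small network taught at this level on similar steps corrected energies and geometries alike. The alkene starts lined up with the bond from Co6 to H6. On Co6, P4 starts opposite H6, and at the end it still stands opposite H6. The complex was treated as a singlet throughout.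

The forecaster was given the drawing, the kind of step, the method and a note on the starting form, and no number. The forecaster reasoned that cobalt-hydrogen bonds were fairly weak and that the alkene was already aligned, so that the insertion needed little reorganisation. It judged that the unsaturated alkyl product was probably supported by an agostic contact from the new C2-H6 bond, which left the step roughly thermoneutral. It reasoned that the strongly donating phosphine made the hydride more hydridic, but also tightened the hold on the alkene through back-donation, while H6 had to swing off its line with P4. It expected the alkyl substituent on C1, and perhaps the gem-dimethyl tail, to add some crowding as the cobalt-carbon bond tightened, lifting the barrier modestly above that of the bare carbonyl system. It pictured the top as compact and fairly early, with H6 still strongly held by Co6 and the forming C2-H6 distance still long.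

The measure is gas-phase electronic energy, from the first minimum. The step passes over a saddle point 3.0 kcal/mol above the start. The barrier is that of a single initial conformer. The guess for the barrier, 8.0 kcal/mol, turned out 5.0 kcal/mol too high. The end minus the start is 0.8 kcal/mol, too little to call one the lower. One barrier of the step, forward or back, lies near the method's error. Electronic energies hold no zero-point energy, while a hydrogen moves in this step.

C2-H6 forms, and Co6-H6 and Co6-C2 pass into an agostic contact. It is not drawn, but at the end H6 and C2 are still held by Co6, an agostic contact. C2-H6 runs from 1.60 Å at the top to 1.22 Å at the finish. Co6-H6 goes from 1.47 Å through 1.49 Å at the top to 1.64 Å. At the outset Co6-C2 is 2.23 Å, at the top 2.13 Å, at the finish 2.14 Å. The angle Co6-H6-C2 measures 87° at the top. The alkene bond and the ligands on the metal also take part. C1-C2 moves from 1.36 Å at the outset to 1.40 Å at the top and to 1.47 Å at the finish, and at the top Co6-C1 is 2.09 Å, at the finish 1.98 Å. Co6-P4 is 2.21 Å at the outset, 2.18 Å at the top and 2.14 Å at the finish. At the top Co6-C3 reads 1.78 Å; it is 1.76 Å at the outset and 1.81 Å at the finish.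

The forecast of the top can now be set against these lengths. For C2-H6 at the saddle point the forecast came to 1.72 Å, 0.12 Å too long. On Co6-H6 in the transition structure the forecaster offered 1.55 Å, which is 0.06 Å too long.

A reader of these figures keeps the terms of the case in view. One arrangement of the ligands was computed. No other reactive group of the molecule was tried. This is one step of the cycle, from a complex taken as formed. The calculation did not choose which carbon ends on cobalt; the drawing set it.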